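Start with the amino member as drawn, `N[C:4]1=[N:5]C[CH:9]=[C:1]1N`. It is a five-membered ring in which C4 carries an amino group and is doubly bonded to N5, while C1 is doubly bonded to C9. A methylene group links C9 and N5. The whole step is `N[C:4]1=[N:5]C[CH:9]=[C:1]1N>>N[C:4]1=[C:1](N)[CH:9]2C[N:5]12`: the C9-N5 bond forms across the ring and gives `NC1=C(N)N2CC12`. The methyl member, `C[C:1]1=[CH:9]C[N:5]=[C:4]1N`, goes through the same change to `C[C:1]1=[C:4](N)[N:5]2C[CH:9]12`. The one thing varied is the group on C1. C1 makes no new bond itself, but it is joined directly to C9 and to C4, and it sits at one end of the double bond that has to move as C4-N5 drops to a single bond.

From the structures alone, the forecaster reasoned that an amino group on C1 would push electrons into the C1-C9 double bond and weaken it. It reasoned that extra electron density on C9 could then be shared with N5. The forecaster also expected the two amino groups to be conjugated across the C4-C1 double bond of the product, with some of that benefit already felt on the way up. A methyl group was thought to offer much weaker donation. The forecaster therefore expected the amino member to react over the lower barrier, and it expected the gap to stay limited because the main cost would be common to both.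

For the energies, the level is ωB97M-V/def2-TZVP//B3LYP-D3(BJ)/def2-SVP in the gas phase and the energies are given in electronic energy, unless something else is named; a barrier is counted from the minimum at the reactant end of the path. On which member comes first: the blind forecast that the amino member would have the lower barrier does not hold: the barrier in electronic energy above the minimum at the reactant end of the path at ωB97M-V/def2-TZVP//B3LYP-D3(BJ)/def2-SVP in the gas phase for the amino member, 84.8 kcal/mol, is higher than that for the methyl member, 81.9 kcal/mol. Put as a difference, the barrier in electronic energy above the minimum at the reactant end of the path at ωB97M-V/def2-TZVP//B3LYP-D3(BJ)/def2-SVP in the gas phase of the amino member lies 2.9 kcal/mol above that of the methyl member. The blind forecast of 3.0 kcal/mol for the gap by which the amino member would lie below the other, both barriers taken in electronic energy above the minimum at the reactant end of the path at ωB97M-V/def2-TZVP//B3LYP-D3(BJ)/def2-SVP in the gas phase, came out 5.9 kcal/mol too large.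

Now the two transition states, side by side. In the calculation, the transition state is central in both members. For the atoms that join up, charges are IAO charges and bond orders are Wiberg bond orders in the IAO basis, at B3LYP-D3(BJ)/def2-SVP. At the carbon end of the new bond, the charge on C9 at the transition state of the methyl member, 0.07 e, is more positive than that at the transition state of the amino member, 0.04 e. At the nitrogen end, the charge on N5 at the transition state of the methyl member, -0.47 e, and that at the transition state of the amino member, -0.46 e, are about the same. As to where the step ends, the reaction energy in electronic energy between the minima at the two ends of the path at ωB97M-V/def2-TZVP//B3LYP-D3(BJ)/def2-SVP in the gas phase for the amino member, 61.0 kcal/mol, is higher than that for the methyl member, 58.2 kcal/mol. At the level of the geometries themselves, the amino member has a barrier of 85.9 kcal/mol in electronic energy above the minimum at the reactant end of the path at B3LYP-D3(BJ)/def2-SVP in the gas phase for the amino member. The methyl member comes to a barrier of 81.6 kcal/mol in electronic energy above the minimum at the reactant end of the path at B3LYP-D3(BJ)/def2-SVP in the gas phase for the methyl member.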